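In `[BH3-:8][NH3+:7].C[N:6]=[CH2:3]>>[BH2:8][NH2:7].C[NH:6][CH3:3]` the bonds that have to be made are H7-N6 and H8-C3, and the bonds that have to be broken are H7-N7 and B8-H8. The step drawn here, read from left to right, is a transfer of two hydrogens from an amine borane to an imine.

What are the two molecules? On the left you have `[BH3-:8][NH3+:7]`: boron B8 joined by a single bond to nitrogen N7, with three hydrogens on each of these two atoms. As drawn, it carries a formal negative charge on B8 and a formal positive charge on N7, and the molecule as a whole is neutral. Of the three hydrogens on B8, H8 is the one that reacts, and the other two stay on boron. Of the three on N7, H7 is the one that reacts, and the other two stay on nitrogen.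

Beside it stands `[CH2:3]=[N:6]C`. What sits at its reacting atoms? C3 is a methylene end: it bears two hydrogens and a double bond to N6. N6 bears that double bond and a methyl group, and it has no hydrogen of its own.

Where does each hydrogen go? H8 starts on boron and ends on carbon C3. H7 starts on nitrogen N7 and ends on nitrogen N6. These two hydrogens are the only atoms that pass from one molecule to the other, and C3-N6 drops to a single bond.

What is new in the products? In `C[NH:6][CH3:3]`, N6 now bears the former H7, and C3 now bears the former H8 as its third hydrogen, which makes it a second methyl group on N6. In `[BH2:8][NH2:7]`, B8 and N7 each bear two hydrogens, and the formal charges are gone as drawn.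

Both barriers count from the separated molecules, at B3LYP-D3(BJ)/def2-SVP in the gas phase, with geometries and harmonic frequencies of that level; in this class two molecules meet at the saddle point. Zero-point energy is what a molecule's vibrations keep at absolute zero; a barrier takes in its change from starting point to saddle point. In electronic energy 4.1 kcal/mol, with zero-point energy 2.9 kcal/mol: this reaction's correction comes to -1.2 kcal/mol. In the 49 reactions counted for this class the median correction is -1.3 kcal/mol, four in five from -1.9 kcal/mol to -0.8 kcal/mol. What to try on a further reaction of the class: take off 1.3 kcal/mol, allow a margin of 0.6 kcal/mol; at least four cases in five stayed inside that. 4.1 kcal/mol less 1.3 kcal/mol leaves 2.8 kcal/mol; computed: 2.9 kcal/mol; the gap, 0.1 kcal/mol, lies inside the margin.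

How often such an estimate holds was counted on some computed cases of the class; for further cases it may hold less often.

This step's electronic barrier is better taken from ωB97M-V/def2-TZVP, which on the same geometries gives 12.2 kcal/mol.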